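Study notes: one saddle point, several barriers. The step as drawn is `[CH:9]#[N+:2][O-:8].FC(F)(F)[C:7](C(F)(F)F)=[O:5]>>FC(F)(F)[C:7]1(C(F)(F)F)[O:8][N:2]=[CH:9][O:5]1`. On the left, C9 bears one hydrogen and is joined by a triple bond to N2; N2 carries a formal plus charge and O8, bonded to N2, a formal minus charge. In the other partner, C7 bears two trifluoromethyl groups and is joined by a double bond to O5. Two bonds form, C9-O5 and O8-C7. O5-C7 drops to a single bond, and C9-N2 is drawn as a double bond on the right. The product has a ring of five atoms: C7, O8, N2, C9 and O5.

The step drawn here, read from left to right, is a 1,3-dipolar cycloaddition of a nitrile oxide to a carbonyl group.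

What do I write down as the barrier of this step? How far does that number move with the kind of energy, and how far with the place where the count starts?

Unless something else is named, an energy here is an electronic energy at ωB97M-V/def2-TZVP on geometries from B3LYP-D3(BJ)/def2-SVP in the gas phase, and a barrier is counted from the separated molecules. The starting entry in my notes is a barrier of 7.5 kcal/mol in electronic energy above the separated molecules at ωB97M-V/def2-TZVP//B3LYP-D3(BJ)/def2-SVP in the gas phase.

Now I go through the kinds of energy, keeping the same saddle point and the same separated molecules. Next comes a barrier of 8.9 kcal/mol in electronic energy with zero-point energy above the separated molecules at ωB97M-V/def2-TZVP//B3LYP-D3(BJ)/def2-SVP in the gas phase. Enthalpy comes out as a barrier of 7.8 kcal/mol in enthalpy above the separated molecules at ωB97M-V/def2-TZVP//B3LYP-D3(BJ)/def2-SVP in the gas phase. The free energy entry is a barrier of 20.1 kcal/mol in free energy (harmonic, 1 atm) above the separated molecules at ωB97M-V/def2-TZVP//B3LYP-D3(BJ)/def2-SVP in the gas phase. Going from electronic energy to free energy (harmonic, 1 atm) at B3LYP-D3(BJ)/def2-SVP in the gas phase raises the barrier, counted from the separated molecules, by 12.6 kcal/mol.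

The treatment of low modes after Grimme gives each vibration an entropy between that of a harmonic oscillator and that of a free rotor, the nearer to the rotor the softer the vibration, while zero-point energy and enthalpy stay harmonic. With that treatment the calculation has a barrier of 20.4 kcal/mol in free energy (low modes after Grimme, 1 atm) above the separated molecules at ωB97M-V/def2-TZVP//B3LYP-D3(BJ)/def2-SVP in the gas phase.

What does the standard state do? The harmonic entry becomes a barrier of 18.3 kcal/mol in free energy (harmonic, 1 M) above the separated molecules at ωB97M-V/def2-TZVP//B3LYP-D3(BJ)/def2-SVP in the gas phase. The Grimme entry becomes a barrier of 18.5 kcal/mol in free energy (low modes after Grimme, 1 M) above the separated molecules at ωB97M-V/def2-TZVP//B3LYP-D3(BJ)/def2-SVP in the gas phase.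

Now for the zero of the count. The two partners can also be counted from the complex that they form. Counted from the complex of the two partners the barrier in electronic energy at B3LYP-D3(BJ)/def2-SVP in the gas phase is 7.8 kcal/mol higher than counted from the separated molecules. The depth of the complex is no sharp number here: in a double-zeta basis close partners borrow each other's basis functions, and that lowers both the complex and the transition state by a few kcal/mol against the separated molecules.

How high is the saddle point above that complex, kind by kind? The bare entry is a barrier of 13.5 kcal/mol in electronic energy above the complex of the two partners at ωB97M-V/def2-TZVP//B3LYP-D3(BJ)/def2-SVP in the gas phase. In free energy the calculation has a barrier of 16.1 kcal/mol in free energy (harmonic, 1 atm) above the complex of the two partners at ωB97M-V/def2-TZVP//B3LYP-D3(BJ)/def2-SVP in the gas phase. The other standard state shows a barrier of 16.1 kcal/mol in free energy (harmonic, 1 M) above the complex of the two partners at ωB97M-V/def2-TZVP//B3LYP-D3(BJ)/def2-SVP in the gas phase. Low modes after Grimme give a barrier of 15.5 kcal/mol in free energy (low modes after Grimme, 1 atm) above the complex of the two partners at ωB97M-V/def2-TZVP//B3LYP-D3(BJ)/def2-SVP in the gas phase.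

Where does the step lead? The step has a -38.3 kcal/mol reaction energy in electronic energy between the minima at the two ends of the path at ωB97M-V/def2-TZVP//B3LYP-D3(BJ)/def2-SVP in the gas phase. It also has a -29.9 kcal/mol reaction energy in electronic energy between the minima at the two ends of the path at B3LYP-D3(BJ)/def2-SVP in the gas phase.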